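`C[C:5](=[O:6])[C:3](CC#N)=[C:7]=[O:10].C[CH:9]=[O:4]`

The bonds to make are O6-C9 and C7-O4, and the drawing has none to break outright: `C[C:5](=[O:6])[C:3](CC#N)=[C:7]=[O:10].C[CH:9]=[O:4]>>C[C:5]1=[C:3](CC#N)[C:7](=[O:10])[O:4][C@@H:9](C)[O:6]1`.

As drawn, from left to right, this step is a [4+2] cycloaddition of an alpha-oxoketene with a carbonyl compound to a 1,3-dioxin-4-one.

On the left stand two molecules. The oxoketene `C[C:5](=[O:6])[C:3](=[C:7]=[O:10])CC#N` is an open chain: C5 carries a methyl group and a double bond to O6, C3 lies between C5 and C7 and carries a cyanomethyl group, and C7 is the ketene carbon, doubly bonded to C3 and to O10. The partner `C[CH:9]=[O:4]` is acetaldehyde, in which C9 carries a methyl group and a hydrogen and is doubly bonded to O4. On the right stands one molecule, `C[C:5]1=[C:3](CC#N)[C:7](=[O:10])[O:4][C@@H:9](C)[O:6]1`, with a six-membered ring of O6, C5, C3, C7, O4 and C9. O6-C9 and C7-O4 are its new bonds. C5-C3 rises to a double bond, while O6-C5, C3-C7 and C9-O4 each drop to a single bond. O10 is the carbonyl oxygen on C7, outside the ring. In the product, C9 is a stereocentre, bonded to both ring oxygens, a methyl group and a hydrogen, and the drawing gives it one configuration.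

By reaction energy is meant the difference between the separate, relaxed molecules of the two sides; both levels are run on one set of geometries, from B3LYP-D3(BJ)/def2-SVP; all energies are electronic energies in the gas phase.

This step's reaction energy is -36.9 kcal/mol at B3LYP-D3(BJ)/def2-SVP and -29.3 kcal/mol at B3LYP-D3(BJ)/def2-TZVP: the reaction energy shifts by +7.6 kcal/mol.

Among the 473 steps counted for this class, the median shift is +7.6 kcal/mol and eight of ten fall between +6.4 kcal/mol and +9.2 kcal/mol; this step, one of those counted, lies inside that span.

As to a further step of the class, the class's rule gives its reaction energy at B3LYP-D3(BJ)/def2-TZVP as the one at B3LYP-D3(BJ)/def2-SVP plus 7.6 kcal/mol; the margin is 1.6 kcal/mol (how far the span above reaches from its median); the margin is on the shift between the two levels alone, not on how accurate either level is.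

On this step -36.9 kcal/mol plus 7.6 kcal/mol gives -29.3 kcal/mol, which is the value computed at B3LYP-D3(BJ)/def2-TZVP to the tenth. This step's reaction energy is better taken from ωB97M-V/def2-TZVP, which on the same geometries gives -36.4 kcal/mol.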